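Here is today's step, class, and you should read it slowly: `C[S:4]Cc1ccc(Cl)cc1.COC(=O)[CH2:2][Cl:6]>>COC(=O)[CH2:2][S@@+:4](C)Cc1ccc(Cl)cc1.[Cl-:6]`. The forecaster's first thought on seeing these structures was that S4 would attack C2 from the side opposite Cl6. As drawn, from left to right, this step is a bimolecular alkylation of a sulfide by an alkyl halide to a sulfonium salt. Partner A is `C[S:4]Cc1ccc(Cl)cc1`, which bears S4, and partner B is `COC(=O)[CH2:2][Cl:6]`, which bears C2 and Cl6.

Suppose you had only these drawings in front of you. What would you say about the height of the barrier? The forecaster judged a sulfide to be only a moderate nucleophile and chloride to be a moderate leaving group. The forecaster reasoned that the ester carbonyl next to C2 would lower the barrier through overlap with the orbital developing at C2. The forecaster thought that the benzyl group with its para-chlorine would dull the lone pair on S4 only a little. It expected the cost of bringing two molecules together to add to the electronic barrier. The forecaster judged that these effects would fix one figure for the free energy barrier.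

And the geometry? The forecaster pictured a neutral sulfur attacking and an anionic chloride leaving, and it expected the two bonds to change in a fairly synchronous way. The forecaster assumed that C2-Cl6 would be stretched from its normal single-bond length. It expected S4-C2 to stand well longer than a normal carbon-sulfur single bond. The forecaster concluded that two partial and comparably extended bonds would put the transition state in the centre between reactants and products.

Now open the calculation. What kind of path do you get? The path runs in one stage. The saddle point on it has a single imaginary frequency of 416i cm-1 and an angle S4-C2-Cl6 of 174° at the transition state.

Take the bond that must break. Partner B enters with C2-Cl6 at 1.82 Å at the reactant end of the path, and the optimised saddle point has C2-Cl6 at 2.35 Å at the transition state. The forecast of 2.35 Å for C2-Cl6 came out exactly right, which counts as a hit.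

Now the bond that must form. The saddle point carries S4-C2 at 2.44 Å. The forecast of 2.45 Å for S4-C2 came out 0.01 Å too long, which counts as a hit. The sulfonium product has S4-C2 at 1.83 Å at the product end of the path.

What does all of this cost? Here the energies begin: energies are given in free energy (harmonic, 1 M) at B3LYP-D3(BJ)/ma-def2-SVP (with p functions on hydrogen) in a conductor-like polarizable continuum model of acetonitrile, unless something else is named, and a barrier is counted from the separated molecules; the geometries were optimised in that medium too. For the overall step you get a reaction energy in free energy (harmonic, 1 M) between the separate, relaxed molecules of the two sides at B3LYP-D3(BJ)/ma-def2-SVP (with p functions on hydrogen) in a conductor-like polarizable continuum model of acetonitrile that comes to -0.7 kcal/mol.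

How is the climb built up in electronic energy? The 0.4 kcal/mol of electronic energy to distort partner A, the 27.1 kcal/mol of electronic energy to distort partner B and the electronic interaction energy of -17.7 kcal/mol between them add up to the barrier of 9.8 kcal/mol in electronic energy above the separated molecules at B3LYP-D3(BJ)/ma-def2-SVP (with p functions on hydrogen) in a conductor-like polarizable continuum model of acetonitrile. Which partner pays for the distortion? The electronic distortion energy of partner A at B3LYP-D3(BJ)/ma-def2-SVP (with p functions on hydrogen) in a conductor-like polarizable continuum model of acetonitrile, 0.4 kcal/mol, is smaller than that of partner B, 27.1 kcal/mol.

Now the figure you came for: the step has a 19.6 kcal/mol barrier in free energy (harmonic, 1 M) above the separated molecules at B3LYP-D3(BJ)/ma-def2-SVP (with p functions on hydrogen) in a conductor-like polarizable continuum model of acetonitrile. The blind forecast of 22.0 kcal/mol for the barrier in free energy (harmonic, 1 M) above the separated molecules at B3LYP-D3(BJ)/ma-def2-SVP (with p functions on hydrogen) in a conductor-like polarizable continuum model of acetonitrile came out 2.4 kcal/mol too high.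

One question remains: what does the transition state look like? A convention comes in here: by bond order is meant the Wiberg bond order in the IAO basis, by charge the IAO charge. The saddle point shows a bond order of 0.40 for S4-C2 at the transition state and a bond order of 0.43 for C2-Cl6.

Where has the charge gone? On the sulfur, compare 0.05 e on S4 at the reactant end of the path with 0.32 e on S4 at the transition state. On the chlorine, set -0.13 e on Cl6 at the reactant end of the path beside -0.59 e on Cl6 at the transition state. Between the two molecules, partner A has given up 0.40 e of charge at the transition state, and partner B has taken up 0.40 e of charge at the transition state.

How far have the bonds come? S4-C2 stands at 41% of its change in bond order at the transition state, and C2-Cl6 stands at 55% of its change in bond order. On average the two forming and breaking bonds stand at 48% of their change in bond order. The blind forecast that the transition state would be central holds: the transition state is central. On the same geometries the more reliable ωB97M-V/def2-TZVP gives this step an electronic barrier of 19.7 kcal/mol. For steps much like this one ωB97M-V/def2-TZVP puts the reaction energy about 7 kcal/mol higher than B3LYP-D3(BJ)/ma-def2-SVP does, which would make it about +6 kcal/mol in free energy for this step. In free energy the step is therefore uphill, not downhill.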